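The bonds to make and break come straight off the drawing: `C=[C:5](C(C)N)[CH2:1][C:4](=O)[NH2:2]>>C=[C:5](C(C)N)[NH2:2].O=[C:4]=[CH2:1]`. C5-N2 forms. C1-C5 breaks. C4-N2 breaks. C1-C4 rises to a double bond. I read that again, atom by atom. N2 starts on the carbonyl carbon C4 and ends on C5, the carbon that carries the methylene end and the aminoethyl branch. C1 starts between C5 and C4 and ends bound to C4 alone. The carbonyl oxygen stays on C4. One molecule goes in and two come out: `C=C(N)C(C)N` and `C=C=O`. Two bonds break and one forms. I commit to that count.

Four atoms carry all of this: C5, C1, C4 and N2. At the saddle point they form a ring of four atoms.

Now I need the ground under the energies. The saddle point and the minima on both sides were optimised at B3LYP-D3(BJ)/def2-SVP in the gas phase. Every other level here is a single point on those geometries. How high is the barrier at the geometry's own level? What does each of the other levels give? How far does each one stand from the first number? I take these in turn.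

The level is B3LYP-D3(BJ)/def2-SVP in the gas phase and the energies are given in electronic energy, unless something else is named; a barrier is counted from the minimum at the reactant end of the path. For the geometry's own level, the calculation arrives at a 93.1 kcal/mol barrier in electronic energy above the minimum at the reactant end of the path at B3LYP-D3(BJ)/def2-SVP in the gas phase. I stay with the same basis set and remove the dispersion term. On those geometries I get a 94.0 kcal/mol barrier in electronic energy above the minimum at the reactant end of the path at B3LYP/def2-SVP//B3LYP-D3(BJ)/def2-SVP in the gas phase. Now I change both functional and basis set. On those same geometries I reach a 92.9 kcal/mol barrier in electronic energy above the minimum at the reactant end of the path at M06-2X/def2-TZVP//B3LYP-D3(BJ)/def2-SVP in the gas phase. One more functional remains on my list. On the same geometries I write down a 92.2 kcal/mol barrier in electronic energy above the minimum at the reactant end of the path at ωB97M-V/def2-TZVP//B3LYP-D3(BJ)/def2-SVP in the gas phase.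

Now the other end of the path. How much energy separates the two ends? I start again with the geometry's own level, which has a reaction energy in electronic energy between the minima at the two ends of the path at B3LYP-D3(BJ)/def2-SVP in the gas phase that comes to 37.1 kcal/mol. The next entry in my list is a reaction energy in electronic energy between the minima at the two ends of the path at B3LYP/def2-SVP//B3LYP-D3(BJ)/def2-SVP in the gas phase that comes to 35.8 kcal/mol. Then I note a reaction energy in electronic energy between the minima at the two ends of the path at M06-2X/def2-TZVP//B3LYP-D3(BJ)/def2-SVP in the gas phase that comes to 35.7 kcal/mol. I close this list with a reaction energy in electronic energy between the minima at the two ends of the path at ωB97M-V/def2-TZVP//B3LYP-D3(BJ)/def2-SVP in the gas phase that comes to 36.8 kcal/mol.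

Back to the barrier, and to the distance of each level from the geometry's own. What does the dispersion term do to it? At B3LYP-D3(BJ)/def2-SVP, in electronic energy, the D3(BJ) dispersion term moves the barrier, counted from the minimum at the reactant end of the path, by 1.0 kcal/mol, which counts as about the same. I go on to the next level in my order. Going from B3LYP-D3(BJ)/def2-SVP to M06-2X/def2-TZVP//B3LYP-D3(BJ)/def2-SVP, in electronic energy in the gas phase, moves the barrier, counted from the minimum at the reactant end of the path, by 0.1 kcal/mol, which counts as about the same. One level is left. Going from B3LYP-D3(BJ)/def2-SVP to ωB97M-V/def2-TZVP//B3LYP-D3(BJ)/def2-SVP, in electronic energy in the gas phase, moves the barrier, counted from the minimum at the reactant end of the path, by 0.8 kcal/mol, which counts as about the same.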